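`C[C@H:6]1[CH2:7][CH:3]=[N:9]1`

A methyl group sits on C6, directly next to the ring nitrogen N9, in the reaction `C[C@H:6]1[CH2:7][CH:3]=[N:9]1>>C/[CH:6]=[N:9]/[CH:3]=[CH2:7]`. The step drawn here, read from left to right, is a four-electron ring opening of a 1-azetine. The ring of the reactant holds four atoms in the sequence C6, C7, C3, N9, and N9 is bonded back to C6. C6 is the one ring carbon with a substituent: it bears the methyl group and one hydrogen, and it is drawn as a stereocentre with a defined configuration. C7, the neighbour of C6, is a methylene carbon with two hydrogens and no other group. C3 bears one hydrogen and is joined to N9 by the one double bond of the ring. N9 carries no hydrogen and no substituent; its two bonds go to C3 and C6. Neither structure shows a formal charge, and the two structures are isomers: every hydrogen stays on its carbon, and the methyl group stays on C6. Four bonds change, all of them bonds of the ring. The single bond C7-C6 breaks, and no new pair of atoms becomes bonded. C3-N9 drops to a single bond, while C7-C3 rises to a double bond and N9-C6 rises to a double bond. The product `[CH2:7]=[CH:3]/[N:9]=[CH:6]/C` is an open chain in which the single bond C3-N9 stands between two double bonds. C7 is now a terminal methylene end, C6 is no longer a stereocentre, and the methyl group and C3 stand trans across the new carbon-nitrogen double bond. B3LYP-D3(BJ)/def2-SVP, gas phase, for energies, geometries and harmonic frequencies alike; in this class one molecule passes through the saddle point, and both barriers count from the reactant at its lowest located minimum. The energy that vibrations keep at absolute zero, the zero-point energy, differs between starting point and saddle point: that difference is added. The barrier goes from 31.3 kcal/mol in electronic energy to 29.3 kcal/mol with zero-point energy: by -2.0 kcal/mol. Over 329 counted reactions of the class: a median of -1.8 kcal/mol, -2.1 kcal/mol to -1.5 kcal/mol for four in five. Taking 1.8 kcal/mol off the electronic barrier of each of these reactions gave the one with zero-point energy to within 0.3 kcal/mol in at least four cases in five: the margin to keep. Here: 31.3 kcal/mol less 1.8 kcal/mol leaves 29.5 kcal/mol, against 29.3 kcal/mol computed: 0.2 kcal/mol apart, inside the margin.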